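The step as drawn is `Fc1cc(F)cc([N:5]=[C:8]=[N:2]c2cc(F)cc(F)c2)c1.[O:1]=[CH:4][OH:3]>>Fc1cc(F)cc([NH:5]/[C:8](=[N:2]/c2cc(F)cc(F)c2)[O:1][CH:4]=[O:3])c1`. On the left, a phenyl ring with fluorine at both meta positions sits on N5, and a ring with the same pattern sits on N2. These two rings are the only substituents of the carbodiimide `Fc1cc(F)cc([N:5]=[C:8]=[N:2]c2cc(F)cc(F)c2)c1`, whose carbon C8 bears no hydrogen and stands between the two nitrogens, each joined to it by a double bond. The second molecule, `[O:1]=[CH:4][OH:3]`, is formic acid, the smallest carboxylic acid: a hydrogen sits on C4, O1 is its carbonyl oxygen, and O3 is its hydroxyl oxygen, which carries H3. The step drawn here, read from left to right, is an addition of a carboxylic acid to a carbodiimide over a ring of six, giving the O-acylisourea. The right side is one molecule, `[O:3]=[CH:4][O:1]/[C:8](=[N:2]\c1cc(F)cc(F)c1)[NH:5]c1cc(F)cc(F)c1`. C8-O1 is a new bond, and it joins the carbonyl oxygen of the acid to the carbon of the carbodiimide. N5-H3 is a new bond as well. O3-H3 is lost, and the hydrogen that was acidic on the left now stands on nitrogen. N5-C8 drops to a single bond. C4-O3 rises to a double bond, which makes O3 the carbonyl oxygen of the product. O1-C4 drops to a single bond, and O1 now bridges C4 and C8. The oxygen that ends up bonded to C8 is therefore the one drawn double on the left, and C4 with its hydrogen is a formyl group on O1. The two nitrogens are equivalent as drawn in the carbodiimide; on the right, N5 is the one that bears a hydrogen. Both reaction energies are differences between the separate, relaxed molecules of the two sides, product side less reactant side; everything here is at B3LYP-D3(BJ)/def2-SVP in the gas phase, the geometries and harmonic frequencies too; in this class two molecules become one; 298.15 K, every species an ideal gas at 1 atm; the entropy term means minus the temperature times the entropy of the product side less that of the reactant side, so lost entropy shows as a plus. For this step the calculation gives a reaction energy of -19.8 kcal/mol in electronic energy and of -4.3 kcal/mol in free energy: its correction is +15.5 kcal/mol. By itself the entropy term is +13.3 kcal/mol: of two molecules' translation and rotation only one molecule's is left in the product; beside the entropy term stands +2.2 kcal/mol of zero-point energy and thermal enthalpy. Taking every class together, over 30,148 computed steps in which two molecules become one, none larger than 28 non-hydrogen atoms, +18.1 kcal/mol is the median correction, and from +16.0 kcal/mol to +19.8 kcal/mol lie four in five; for a similar step of a class not counted here the rule by the count of molecules says: add 18.1 kcal/mol to its electronic reaction energy; margin 2.1 kcal/mol. That count is mostly of cycloadditions, though, and a whole class of any kind can lie outside its margin, often at about 15 kcal/mol. Taken by itself, this class has 71 counted steps with a median correction of +15.3 kcal/mol, and +14.6 kcal/mol to +16.4 kcal/mol holds four in five; this step's own correction lies inside that range. To estimate the reaction energy in free energy of a further step of this class, add 15.3 kcal/mol to its electronic reaction energy and allow a margin of 1.1 kcal/mol, that range's farthest reach from its median, which covers at least four in five of the counted steps; both margins are on the correction between the two kinds of energy, neither on the level's own error. On this step, by the count of molecules alone, -19.8 kcal/mol plus 18.1 kcal/mol gives -1.7 kcal/mol, which lies 2.6 kcal/mol from the computed -4.3 kcal/mol: outside the count's margin of 2.1 kcal/mol. Worked with the class's median, -19.8 kcal/mol plus 15.3 kcal/mol comes to -4.5 kcal/mol, which lies 0.2 kcal/mol from the computed -4.3 kcal/mol, inside the class's margin of 1.1 kcal/mol; of the two the class's rule lands nearer.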